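Reading `C[C:6](c1ccccc1)=[N+:8]=[N-:1].[CH2:4]=[CH2:3]>>C[C@:6]1(c2ccccc2)[N:8]=[N:1][CH2:3][CH2:4]1` from left to right, C6-C4 forms and N1-C3 forms, and C6-N8 drops to a single bond and C4-C3 drops to a single bond. As drawn, from left to right, this step is a 1,3-dipolar cycloaddition of a diazo compound to an alkene.

The diazo compound is a chain of three atoms, C6, N8 and N1. N8 is drawn with a formal plus charge and the end atom N1 with a formal minus charge. C6 carries two groups, a methyl group and a phenyl ring, and has no hydrogen on it. N1 bears nothing beyond N8. The partner is ethylene: C3 and C4 are two methylene ends joined by a double bond, each with two hydrogens and no other group. The two ends are alike as drawn, and the labels mark which one goes where: the carbon end of the diazo chain, C6, pairs with C4, and the nitrogen end, N1, pairs with C3. The middle atom N8 takes on no new partner, and N8 and N1 are drawn doubly bonded on both sides of the arrow. At the saddle point the reacting atoms form a ring of five atoms.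

The product has a new five-membered ring, made of three carbons and two adjacent nitrogens, and the formal charges are gone. N1 now bears C3, and C3 and C4 are a pair of linked methylene groups. C6 now bears the methyl group, the phenyl ring, N8 and C4, four different groups, and it is drawn as one hand of a stereocentre.

Electronic energies in the gas phase, barriers from the separated molecules; both levels on geometries from B3LYP-D3(BJ)/def2-SVP. From B3LYP/def2-SVP to B3LYP-D3(BJ)/def2-SVP this step's barrier goes from 18.5 kcal/mol to 11.3 kcal/mol: by -7.2 kcal/mol. In its class, 633 steps computed alike, the same change comes to -8.4 kcal/mol in the median and to between -10.2 kcal/mol and -6.8 kcal/mol in eight of ten: this step lies inside that span. What to allow for on a next step of this class computed alike: 1.8 kcal/mol around the barrier at B3LYP/def2-SVP with the class's median added, as in eight of ten or more of these steps. Held against this step: the sum, 10.1 kcal/mol, lies 1.2 kcal/mol from the barrier at B3LYP-D3(BJ)/def2-SVP, 11.3 kcal/mol: inside the allowance.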